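Two bonds are the whole job in `C[C:7](=[S:5])[O:8][c:3]1ccccc1Br>>C[C:7]([S:5][c:3]1ccccc1Br)=[O:8]`: C3-S5 forms and C3-O8 breaks. C3 is the ring carbon that starts out on oxygen, and a bromine sits on the ring carbon next door. C7 carries a methyl group and holds both O8 and S5. The aryl group therefore leaves O8 and ends up on S5, and the two atoms on C7 swap roles: O8-C7 rises to a double bond and C7-S5 drops to a single bond.

As drawn, from left to right, this step is a 1,3 shift of an aryl group from oxygen to sulfur in O-aryl thiono compounds.

The drawing tells me which bonds change and nothing about what the change costs. How high is the barrier? Does that height stay put when the kind of energy changes? Does it stay put when another method is run on the same structures? And where does the step land once the aryl group has moved?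

I need an agreed footing before any number means anything, and it is this: the setting, unless another is named: electronic energy, ωB97M-V/def2-TZVP//B3LYP-D3(BJ)/def2-SVP, the gas phase, with a barrier measured from the reactant at its lowest located minimum. The calculation finds a 43.5 kcal/mol barrier in electronic energy above the reactant at its lowest located minimum at ωB97M-V/def2-TZVP//B3LYP-D3(BJ)/def2-SVP in the gas phase for the climb to the saddle point.

From here I walk through the other kinds of energy in turn. Bring in the zero-point term and the saddle point stands at a 41.8 kcal/mol barrier in electronic energy with zero-point energy above the reactant at its lowest located minimum at ωB97M-V/def2-TZVP//B3LYP-D3(BJ)/def2-SVP in the gas phase. Enthalpy comes next, with a 41.8 kcal/mol barrier in enthalpy above the reactant at its lowest located minimum at ωB97M-V/def2-TZVP//B3LYP-D3(BJ)/def2-SVP in the gas phase.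

What comes now is the height that governs the rate of a step, with the thermal motion of the molecules at a given temperature counted in at both ends of the climb.

The harmonic treatment gives a 42.3 kcal/mol barrier in free energy (harmonic, 1 atm) above the reactant at its lowest located minimum at ωB97M-V/def2-TZVP//B3LYP-D3(BJ)/def2-SVP in the gas phase. Changing the standard state brings a 42.3 kcal/mol barrier in free energy (harmonic, 1 M) above the reactant at its lowest located minimum at ωB97M-V/def2-TZVP//B3LYP-D3(BJ)/def2-SVP in the gas phase. Handling the low modes the Grimme way brings a 42.0 kcal/mol barrier in free energy (low modes after Grimme, 1 atm) above the reactant at its lowest located minimum at ωB97M-V/def2-TZVP//B3LYP-D3(BJ)/def2-SVP in the gas phase. Changing the standard state once again leaves me with a 42.0 kcal/mol barrier in free energy (low modes after Grimme, 1 M) above the reactant at its lowest located minimum at ωB97M-V/def2-TZVP//B3LYP-D3(BJ)/def2-SVP in the gas phase.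

Now to the method that built the geometries. There, the barrier, counted from the reactant at its lowest located minimum, falls by 1.2 kcal/mol when free energy (harmonic, 1 atm) takes the place of electronic energy at B3LYP-D3(BJ)/def2-SVP in the gas phase. For the low-mode treatment, the barrier, counted from the reactant at its lowest located minimum, falls by 1.5 kcal/mol when free energy (low modes after Grimme, 1 M) takes the place of electronic energy at B3LYP-D3(BJ)/def2-SVP in the gas phase.

Next I hold the structures fixed and swap the method. In the calculation, level after level on the same structures (the saddle point and the minima on both sides, from B3LYP-D3(BJ)/def2-SVP), the barrier in electronic energy above the reactant at its lowest located minimum in the gas phase reads 41.5 kcal/mol at B3LYP-D3(BJ)/def2-SVP, 47.5 kcal/mol at M06-2X/6-31G(d), 40.4 kcal/mol at PBE0-D3(BJ)/def2-TZVP, 43.9 kcal/mol at ωB97X-D/def2-TZVP and 43.5 kcal/mol at ωB97M-V/def2-TZVP. Taking the gaps one at a time, with B3LYP-D3(BJ)/def2-SVP as the reference, M06-2X/6-31G(d)//B3LYP-D3(BJ)/def2-SVP gives a barrier, counted from the reactant at its lowest located minimum, that is 6.0 kcal/mol higher, in electronic energy in the gas phase. Next in the row, with B3LYP-D3(BJ)/def2-SVP as the reference, PBE0-D3(BJ)/def2-TZVP//B3LYP-D3(BJ)/def2-SVP gives a barrier, counted from the reactant at its lowest located minimum, that is 1.1 kcal/mol lower, in electronic energy in the gas phase. And for the remaining method, with B3LYP-D3(BJ)/def2-SVP as the reference, ωB97X-D/def2-TZVP//B3LYP-D3(BJ)/def2-SVP gives a barrier, counted from the reactant at its lowest located minimum, that is 2.4 kcal/mol higher, in electronic energy in the gas phase.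

That leaves the landing, with the aryl group on sulfur and the new carbonyl in place. The step ends with a reaction energy that comes to -11.6 kcal/mol in electronic energy between the minima at the two ends of the path at ωB97M-V/def2-TZVP//B3LYP-D3(BJ)/def2-SVP in the gas phase. The geometry's own method reports a reaction energy that comes to -10.5 kcal/mol in electronic energy between the minima at the two ends of the path at B3LYP-D3(BJ)/def2-SVP in the gas phase.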